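`C[c:10]1[n:8][n:4][cH:2][n:9][n:6]1.CCS[CH:5]=[CH2:11]>>CCS[C@H:5]1[C@:10]2(C)[N:8]=[N:4][C@@H:2]([N:9]=[N:6]2)[CH2:11]1`

`C[c:10]1[n:8][n:4][cH:2][n:9][n:6]1.C[CH:5]=[CH2:11]>>C[C@:10]12[N:8]=[N:4][C@H:2]([N:9]=[N:6]1)[CH2:11][C@@H:5]2C`

Taken from left to right as drawn, each of the two reactions is a Diels-Alder reaction of an azine with an alkene or allene.

Single change between the two structures: C5 bears an ethylthio group in the ethylthio member and a methyl group in the methyl member. Left-hand side of each reaction: a six-membered ring of four nitrogens and two carbons, with a methyl group on one of the carbons, plus an alkene. Going round the ring, the atoms are C10, N8, N4, C2, N9 and N6, and the alkene carbons are C5 and C11. Right-hand side of each: one bicyclic molecule, with C10 and C2 as bridgeheads, linked through N8 and N4, through N6 and N9, and through C5 and C11. Two bonds form, C10-C5 and C2-C11. C5-C11 drops to a single bond. C10-N8, C10-N6, N9-C2 and N4-C2 drop to single bonds. N8-N4 and N6-N9 rise to double bonds. On the left-hand side, the changed group sits directly on C5, an alkene carbon whose bonds change. On the right-hand side, it sits directly on that same atom, now a ring carbon bonded to C10 and C11.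

Lower means more negative or less positive, and a lower member is named only where the two differ by more than 1.0 kcal/mol; the structures of reactants and products were optimised once, at B3LYP-D3(BJ)/def2-SVP, and both levels use them; gas phase and electronic energy are common to the four reaction energies; both reaction energies are defined alike: the difference between the separate, relaxed molecules of the two sides, with the left-hand side subtracted.

The ethylthio member has a reaction energy of -20.9 kcal/mol at B3LYP-D3(BJ)/def2-SVP, the methyl member one of -22.6 kcal/mol: a difference of 1.7 kcal/mol, and the methyl member lies lower.

For the reaction energy at B3LYP-D3(BJ)/def2-TZVP the calculation returns -14.4 kcal/mol for the ethylthio member and -17.6 kcal/mol for the methyl member: a difference of 3.2 kcal/mol, and the methyl member lies lower.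

The difference, the methyl member's reaction energy less the ethylthio member's, is itself a reaction energy: that of a formal exchange, the methyl member's reaction run forwards and the ethylthio member's run backwards.

As the level changes, the ethylthio member's reaction energy shifts by +6.5 kcal/mol, the methyl member's by +5.0 kcal/mol: the difference goes from -1.7 kcal/mol to -3.2 kcal/mol, a change of 1.5 kcal/mol.

For this class the count runs over 319 pairs, which draw on 277 reactions: signs aside, the median is 5.9 kcal/mol for a reaction energy's shift and 0.6 kcal/mol for a difference's change, and 1.2 kcal/mol bounds the change in eight pairs out of ten; ranking is possible at B3LYP-D3(BJ)/def2-SVP for 233 pairs: at B3LYP-D3(BJ)/def2-TZVP the ranking comes out the same in 206, opposite in none, too close to call in 27; this pair was itself counted for the class.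

Given a further pair from this class, take the difference at B3LYP-D3(BJ)/def2-TZVP to be its value at B3LYP-D3(BJ)/def2-SVP: within 1.2 kcal/mol of that value eight times out of ten; the lower member stays the lower in 206 of 233 pairs that can be ranked; a difference changes by 0.6 kcal/mol in the median, a reaction energy on its own shifts by 5.9 kcal/mol: at least twice as much; the accuracy of either level is not what these counts test.

This pair: a change of 1.5 kcal/mol in the difference, outside the 1.2 kcal/mol that covers eight pairs in ten; at B3LYP-D3(BJ)/def2-SVP as at B3LYP-D3(BJ)/def2-TZVP, the lower reaction energy belongs to the methyl member.

How often such an estimate holds was counted on some computed cases of the class; for further cases it may hold less often.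

On the same geometries the more reliable ωB97M-V/def2-TZVP gives reaction energies of -22.7 kcal/mol for the ethylthio member and -25.9 kcal/mol for the methyl member.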